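Student: How far along its path does the saddle point of this step lie, and where does that stand among steps of its class?

Tutor: Let us start at the reactant end of the path, where no bond has started to change yet, with the reaction as drawn: `CC(=O)[N-:3]/[N+:2](C)=[N:8]/C.C/[CH:6]=[CH:9]/[N+](=O)[O-]>>CC(=O)[N:3]1[N:2](C)[N:8](C)[C@@H:6](C)[C@@H:9]1[N+](=O)[O-]`. As drawn, from left to right, this step is a 1,3-dipolar cycloaddition of an azimine to an alkene.

Take the azimine, `C/[N:8]=[N+:2](\C)[N-:3]C(C)=O`, atom by atom. Its chain of three nitrogens runs N3, N2, N8. N3 carries the formal negative charge and an acetyl group, whose carbonyl carbon stands directly on it. N2, the middle atom, carries the formal positive charge and a methyl group. N8 carries a methyl group of its own and is joined to N2 by the drawn double bond, while N2-N3 is drawn as a single bond.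

Now the alkene, `C/[CH:6]=[CH:9]/[N+](=O)[O-]`. Its double bond joins C6 and C9. C6 carries a methyl group and one hydrogen. C9 carries a nitro group and one hydrogen, and the nitrogen of that nitro group stands directly on C9.

With the labels in view, we can read off what has to happen. Two bonds form: N8-C6 and N3-C9. Read across each new bond and compare the groups on its two atoms. In N8-C6, a methyl group stands on each end. In N3-C9, the acetyl group stands on the nitrogen end and the nitro group on the carbon end. N8-N2 drops to a single bond, and C6-C9 drops to a single bond. None of the drawn bonds breaks, and N2-N3 is drawn single on both sides.

The product is a five-membered ring of three nitrogens and two carbons, in the order N3, N2, N8, C6, C9. Every ring atom keeps the group it brought: the acetyl group on N3, a methyl group on each of N2, N8 and C6, and the nitro group on C9. The formal charges on N3 and N2 are gone from the drawing, and only those of the nitro group remain.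

At the saddle point the reacting atoms form a ring of five atoms, and the calculation finds it endo, with the nitro group as the reference group.

How far a bond has come means the share that it has made of its change in Wiberg bond order between the path's two ends; energies are electronic, at B3LYP-D3(BJ)/def2-SVP, in the gas phase, counted from the complex of the two partners. 9.8 kcal/mol is the barrier, -27.1 kcal/mol the reaction energy. The saddle point in numbers: N8-C6 1.85 Å (bond order 0.53) and N3-C9 2.41 Å (bond order 0.17). On the mean the two forming bonds have come 34% of their way at the saddle point; the 227 steps of its class computed alike show a median of 38%, eight of ten between 33% and 41%: this step lies at the lower edge of that span, within a point of its end. Of these steps the half with a reaction energy of -29.2 kcal/mol or under has its saddle points at a median of 37%, the other half at 39%: in this class the bonds have come less far at the saddle points of the more downhill steps; this step is of the less downhill half. Beside two other classes computed alike, from the most downhill on, each with its median reaction energy and the median of how far the bonds have come at its saddle points: an oxidation of a sulfide or thiophene at sulfur by a peracid, 80 steps: -41.9 kcal/mol, 26%; this step's class, 227 steps: -29.2 kcal/mol, 38%; a retro-hetero-Diels-Alder loss of carbon dioxide from a 3,6-dihydro-2-pyranone to a diene, 494 steps: -0.4 kcal/mol, 53%. Within 5 points of the median of this step's class: there lie eight of ten or more of its steps, and so much a next step of the class has to allow for; less far the more downhill that next step is. At the more reliable ωB97M-V/def2-TZVP the median reaction energy for the oxidation of a sulfide or thiophene at sulfur by a peracid would be about -52 kcal/mol in place of -41.9 kcal/mol.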